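`FC(F)[C@@:9]12O[C@@H:3]([CH:6]=[CH:8]1)[C:2](C(F)(F)F)=[C:7]2C(F)(F)F>>FC(F)[c:9]1o[cH:3][c:2](C(F)(F)F)[c:7]1C(F)(F)F.[CH:8]#[CH:6]`

`Fc1cc(F)cc([C@:9]23O[C@H:3]([CH:6]=[CH:8]2)[C:2](C(F)(F)F)=[C:7]3C(F)(F)F)c1>>Fc1cc(F)cc(-[c:9]2o[cH:3][c:2](C(F)(F)F)[c:7]2C(F)(F)F)c1.[CH:8]#[CH:6]`

Taken from left to right as drawn, each of the two reactions is a retro-Diels-Alder loss of an alkyne from a 7-oxanorbornadiene to a furan.

One change between the two structures: the group on C9 is difluoromethyl in the difluoromethyl member and 3,5-difluorophenyl in the 3,5-difluorophenyl member. Left-hand side, both members: one molecule, a bicycle, which is a six-membered carbon ring with an oxygen bridging two of its atoms. In labels, the bridgeheads are C9 and C3, and three bridges join them: the oxygen, the C8-C6 pair with its double bond, and the C7-C2 pair with its double bond. Right-hand side, both members: two molecules, the substituted furan and the two-carbon alkyne made of C6 and C8. The furan ring holds the oxygen, C9, C7, C2 and C3.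

Bonds, told once for both members. C9-C8 breaks and C3-C6 breaks. C9-C7 rises to a double bond, and so does C2-C3. C7-C2 drops to a single bond. C6-C8 rises to a triple bond.

Where the changed group sits: directly on C9. On the left, that puts it on a bridgehead and on an atom of the breaking bond C9-C8. C3 lies two bonds from C9, through the oxygen, and the group is on neither atom of C3-C6. On the right, the group stands on C9 as a furan ring carbon, next to the oxygen and double-bonded to C7.

Right-hand side less left-hand side, taken between the separate, relaxed molecules of the two sides: that is either member's reaction energy; what is compared throughout is the electronic reaction energy in the gas phase; the structures of reactants and products were optimised once, at B3LYP-D3(BJ)/def2-SVP, and both levels use them; a difference of 1.0 kcal/mol or less is too close to call; above that, the lower reaction energy is the more negative or less positive one.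

Taken at B3LYP/def2-SVP, the reaction energy is 11.5 kcal/mol in the difluoromethyl member's case and 5.2 kcal/mol in the 3,5-difluorophenyl member's; the 3,5-difluorophenyl member's reaction energy is the lower of the two, by 6.3 kcal/mol.

At B3LYP-D3(BJ)/def2-SVP the reaction energy of the difluoromethyl member is 18.1 kcal/mol and that of the 3,5-difluorophenyl member 12.5 kcal/mol: a difference of 5.6 kcal/mol, and the 3,5-difluorophenyl member lies lower.

On paper, the 3,5-difluorophenyl member's reaction forwards and the difluoromethyl member's backwards add up to an exchange, whose energy is the 3,5-difluorophenyl member's reaction energy less the difluoromethyl member's.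

The step from B3LYP/def2-SVP to B3LYP-D3(BJ)/def2-SVP changes the reaction energy of the difluoromethyl member by +6.6 kcal/mol and that of the 3,5-difluorophenyl member by +7.3 kcal/mol; the difference reads -6.3 kcal/mol at B3LYP/def2-SVP and -5.6 kcal/mol at B3LYP-D3(BJ)/def2-SVP and so changes by 0.7 kcal/mol.

For this class the count runs over 202 pairs, which draw on 157 reactions: the median shift of a reaction energy is 7.0 kcal/mol in size, the median change of a difference 0.3 kcal/mol; eight in ten differences change by 0.9 kcal/mol or less; a lower member is named at B3LYP/def2-SVP in 103 pairs; at B3LYP-D3(BJ)/def2-SVP that member stays lower in 98, gives way in none, and the call is too close in 5; the pairs counted for the class include this pair.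

Given a further pair from this class, the difference at B3LYP-D3(BJ)/def2-SVP can be put equal to the one at B3LYP/def2-SVP, a rule that is off by 0.9 kcal/mol or less eight times out of ten; the ranking is kept in 98 of 103 ranked pairs; a difference changes by 0.3 kcal/mol in the median, a reaction energy on its own shifts by 7.0 kcal/mol: at least twice as much; the counts compare one setting with the other and give no verdict on either level.

This pair: a change of 0.7 kcal/mol in the difference, within the 0.9 kcal/mol that covers eight pairs in ten; and the 3,5-difluorophenyl member keeps the lower reaction energy from B3LYP/def2-SVP to B3LYP-D3(BJ)/def2-SVP.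

How often such an estimate holds was counted on some computed cases of the class; for further cases it may hold less often.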